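Start with what is drawn, `CC(=O)/[CH:4]=[N+:6](\C)[CH2-:3].C/[CH:1]=[N:7]/C>>CC(=O)[C@H:4]1[N:6](C)[CH2:3][N:7](C)[C@H:1]1C`, and read off the groups on the reacting atoms. In the dipole, C4 carries a hydrogen and an acetyl group and stands double-bonded to N6. N6 bears a methyl group and the formal positive charge. Next to it sits C3, a methylene end with the formal negative charge. In the imine, C1 carries a hydrogen and a methyl group, and N7 carries a methyl group. So you have a carbonyl group right beside one reacting carbon, a methyl group on the other, and a methyl group on each nitrogen.

Now join the ends. C4-C1 forms and C3-N7 forms, so a ring closes through C4, N6, C3, N7 and C1. The product as drawn is a five-membered ring. C1-N7 drops to a single bond, and so does C4-N6. In the drawn product N6 and C3 have no formal charges left, C3 stands between the two nitrogens, and C4 and C1 are neighbours, each with its own group still on it.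

As drawn, from left to right, this step is a 1,3-dipolar cycloaddition of an azomethine ylide to an imine.

For what comes, note that unless something else is named, barriers are counted from the complex of the two partners and given in electronic energy, in the gas phase, at B3LYP-D3(BJ)/def2-SVP, and the bond orders are of Wiberg's kind, in the IAO basis.

Now put your eye on C4-C1 and C3-N7. 24% of the way along the stretch of the path in which the bonds change, the electronic energy at B3LYP-D3(BJ)/def2-SVP in the gas phase lies 7.5 kcal/mol above the complex of the two partners; C4-C1 measures 2.56 Å (bond order 0.13), C3-N7 measures 2.34 Å (0.17).

Where does the transition state lie? 48% of the stretch of the path in which the bonds change lies before the transition state.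

How high does it stand? The calculation gives an 11.3 kcal/mol barrier at B3LYP-D3(BJ)/def2-SVP in the gas phase, in electronic energy, above the complex of the two partners, with a 13.2 kcal/mol barrier at ωB97M-V/def2-TZVP//B3LYP-D3(BJ)/def2-SVP in the gas phase, in electronic energy, above the complex of the two partners beside it.

How far have the two forming bonds come there? At the transition state the two forming bonds stand, on average, at 38% of their change in bond order; under 40% counts as early and over 60% as late, so it is early; the per cent of the stretch measures something else, the place on the way.

The path has a single stage. In the calculation the transition state is endo, with the methyl group on C1 pointing to the side of N6, and s-cis at the carbonyl group on C4.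

And where do you find C4-C1 and C3-N7 further along? 96% of the way along the stretch of the path in which the bonds change, the electronic energy at B3LYP-D3(BJ)/def2-SVP in the gas phase lies 15.8 kcal/mol below the complex of the two partners; C4-C1 measures 1.74 Å (bond order 0.84), C3-N7 measures 1.53 Å (0.94). From the point at 96% of that stretch the energy has 12.4 kcal/mol yet to fall to the minimum at the product end of the path. The step has a -28.2 kcal/mol reaction energy at B3LYP-D3(BJ)/def2-SVP in the gas phase, in electronic energy, between the minima at the two ends of the path.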